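Problem. An iminooxirane and ethyl methyl ether combine to one molecule: `[H]/[N:7]=[C:3]1/CO1.C[O:2][CH2:5]C>>C[O:2][C:3]1([NH:7][CH2:5]C)CO1`. How high is the barrier, and how long are N7-C5, C3-O2 and C5-O2 at the transition state? The convention for the answer is this: barriers are counted from the separate reactants, each as the data set optimised it on its own; unless something else is named they are given in electronic energy, in the gas phase, at B3LYP-D3/TZVP. The RGD1 data set reports no path followed from this saddle point at a DFT level; it assigned the saddle point to this reaction with a trained classifier; the energies, at B3LYP-D3/TZVP, are the set's own, and the bond orders and charges are ours, at B3LYP-D3(BJ)/def2-SVP on the set's geometries.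

Solution. Read the drawn structures side by side. In the reactants, C3 is a ring carbon of the three-membered oxirane and carries the exocyclic double bond to N7, which bears one hydrogen. O2 is the ether oxygen, with a methyl group on one side and the ethyl group on the other, and C5 is the methylene carbon of that ethyl group. In the product, O2 keeps its methyl group and is bonded to C3, while C5 is bonded to N7, which keeps its hydrogen. The oxirane ring is drawn unchanged on both sides. So the ether has added across the carbon-nitrogen double bond. C3-O2 forms. N7-C5 forms. C5-O2 breaks. C3-N7 drops to a single bond. The four reacting atoms N7, C3, O2 and C5 make up a ring of four atoms at the transition state.

What would one expect from the structures alone? The forecaster reasoned that C3 should be a strongly electrophilic carbon, so that the bond from O2 to C3 should be the cheap part of the event. It expected the handing over of the ethyl carbon to be the hard part. The forecaster argued that C5 would have to leave a neutral ether oxygen with no activation of the leaving group, and that the four-membered arrangement would force a bent, front-side substitution at a saturated carbon. The forecaster pictured the contact between N7 and C5 as the longer of the two forming bonds. The forecaster thought that nothing charged would help the carbon-oxygen bond to break in the gas phase, so it expected a barrier of the kind that belongs to four-centre exchanges of unactivated single bonds.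

Now the geometry. The calculation gives a saddle point with lengths of 2.46 Å for N7-C5 and 1.46 Å for C3-O2 and 2.00 Å for C5-O2 at the transition state. On the bond from nitrogen to the ethyl carbon: the forecast of 2.15 Å for N7-C5 came out 0.31 Å too short. On the bond from the ether oxygen to the ring carbon: the forecast of 1.95 Å for C3-O2 came out 0.49 Å too long.

How far has each bond changed in this one picture? A word on the measure: the bond orders are of Wiberg's kind, in the IAO basis and the charges are IAO charges, at B3LYP-D3(BJ)/def2-SVP on the data set's geometries. By that measure C3-O2 stands at 83% of its change in bond order at the transition state, and N7-C5 stands at 36% of its change in bond order. For the breaking bond, C5-O2 stands at 63% of its change in bond order. The former double bond appears as C3-N7 with a bond order of 1.29. The charges at the two atoms that receive new bonds are 0.45 e on C3 and -0.65 e on N7. As for the position of the saddle point between the two sides, the transition state is late.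

Next the energies. The calculation gives a 67.0 kcal/mol barrier in electronic energy at B3LYP-D3/TZVP in the gas phase (above the separate reactants, each as the data set optimised it on its own). On the height of the barrier: the blind forecast of 48.0 kcal/mol for the barrier in electronic energy at B3LYP-D3/TZVP in the gas phase (above the separate reactants, each as the data set optimised it on its own) came out 19.0 kcal/mol too low. The balance between the two sides comes out as a -20.6 kcal/mol reaction energy in electronic energy at B3LYP-D3/TZVP in the gas phase (between the molecules of the two sides, each as the data set optimised it on its own). For the way back the calculation gives an 87.7 kcal/mol reverse barrier in electronic energy at B3LYP-D3/TZVP in the gas phase (above the product as the data set optimised it on its own).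

The answer: a barrier of 67.0 kcal/mol in electronic energy at B3LYP-D3/TZVP in the gas phase (above the separate reactants, each as the data set optimised it on its own); N7-C5 at 2.46 Å and C3-O2 at 1.46 Å and C5-O2 at 2.00 Å at the transition state.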